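`CCC(=O)[C:9]1=[CH:5][O:1][C:8]1(C)C>>CCC(=O)[C:9]([CH:5]=[O:1])=[C:8](C)C`

`C[C:8]1(C)[O:1][CH:5]=[C:9]1c1ccc([N+](=O)[O-])cc1>>C[C:8](C)=[C:9](c1ccc([N+](=O)[O-])cc1)[CH:5]=[O:1]`

The pair shown is made of two reactions of a single class: from left to right as drawn, a four-electron ring opening of a 2H-oxete each time.

The propanoyl member and the 4-nitrophenyl member are built on one four-membered ring, made of O1, C5, C9 and C8. On the left-hand side of each reaction, C8 carries two methyl groups and has a single bond to O1. O1 has a single bond to C5, C5 carries one hydrogen and has a double bond to C9, and C9 closes the ring with a single bond to C8. One molecule stands on each side, so nothing is added and nothing leaves. The right-hand side is an open-chain molecule with the ring gone. The O1-C8 bond breaks. O1-C5 rises to a double bond, and C5 with O1 is now an aldehyde group. C9-C8 rises to a double bond. C5-C9 drops to a single bond.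

The one group changed is the group on C9. In the propanoyl member it is a propanoyl group, joined to C9 through its carbonyl carbon. In the 4-nitrophenyl member it is a benzene ring joined to C9 through one ring carbon, with a nitro group at the para position. On the left-hand side this group sits directly on C9, a ring atom whose bonds change. On the right-hand side it sits directly on C9 too, and C9 now holds the aldehyde group by a single bond and C8 by a double bond.

The four reaction energies are computed at B3LYP-D3(BJ)/def2-SVP for the gas phase; reactants and products keep the structures optimised at B3LYP-D3(BJ)/def2-SVP, where their harmonic frequencies are computed as well; right-hand side less left-hand side, taken between the reactant and the product, each at its lowest located minimum: that is either member's reaction energy; lower means further towards the negative; at 1.0 kcal/mol or less apart, two reaction energies are too close to call; in the free energies the temperature is 298.15 K and each molecule is an ideal gas at 1 atm.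

The propanoyl member's reaction energy in electronic energy amounts to -16.0 kcal/mol, the 4-nitrophenyl member's to -17.4 kcal/mol; the 4-nitrophenyl member's reaction energy is the lower of the two, by 1.4 kcal/mol.

For the reaction energy in free energy the calculation returns -17.7 kcal/mol for the propanoyl member and -19.0 kcal/mol for the 4-nitrophenyl member; the 4-nitrophenyl member's reaction energy is the lower of the two, by 1.3 kcal/mol.

On paper, the 4-nitrophenyl member's reaction forwards and the propanoyl member's backwards add up to an exchange, whose energy is the 4-nitrophenyl member's reaction energy less the propanoyl member's.

The shifts from electronic energy to free energy are -1.7 kcal/mol (the propanoyl member) and -1.6 kcal/mol (the 4-nitrophenyl member); the difference reads -1.4 kcal/mol in electronic energy and -1.3 kcal/mol in free energy and so changes by 0.1 kcal/mol.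

Within the class (368 counted pairs from 264 reactions), 0.4 kcal/mol is the median size of a difference's change, 1.4 kcal/mol that of a reaction energy's shift; in eight pairs out of ten the change is 0.7 kcal/mol or less; of 303 pairs with a lower member in electronic energy, that member is still the lower in free energy in 290, the other one in none, and the call is too close in 13; this pair is part of that count.

For a pair of the class that was not counted, take the difference as it stands in electronic energy and use that value in free energy: eight pairs out of ten stay within 0.7 kcal/mol; of the 303 ranked pairs the ranking survives in 290; single reaction energies are shifted at least twice as much, 1.4 kcal/mol against 0.4 kcal/mol in the median; what is measured is the change of the kind of energy, not the error of the harmonic treatment.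

Carried over unchanged, this pair's difference would be off by 0.1 kcal/mol, within the 0.7 kcal/mol allowed; the ranking is the same both times: the 4-nitrophenyl member lies lower in electronic energy and in free energy.

How often such an estimate holds was counted on some computed cases of the class; for further cases it may hold less often.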